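The bond that has to break in `C[Si](C)(C)[C@@H:5]1[C:3](=O)[CH:1]=[C:6]1F>>C[Si](C)(C)/[CH:5]=[C:6](\F)[CH:1]=[C:3]=O` is C3-C5, the ring bond between the carbonyl carbon C3 and C5, which carries the trimethylsilyl group; no new connection between atoms has to be made. Three further bonds change their order as drawn. C3-C1 rises to a double bond, C6-C5 rises to a double bond, and C1-C6 drops to a single bond. As drawn, from left to right, this step is an electrocyclic ring opening of a cyclobutenone to a vinylketene. The drawn reactant holds a four-membered ring, with oxygen on C3, fluorine on C6 and the trimethylsilyl group on C5. The drawn product is an open chain, with fluorine still on C6 and the trimethylsilyl group still on C5, and with C3 joined by double bonds to C1 and to oxygen.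

The saddle point between these two structures and the minima on both sides were optimised at B3LYP-D3(BJ)/def2-SVP, in gas phase. Each of the other levels used here, B3LYP/def2-SVP, B3LYP-D3(BJ)/def2-TZVP, M06-2X/6-31G(d), ωB97M-V/def2-TZVP and ωB97X-D/def2-TZVP, is a single point on those geometries. How high is the barrier to this step? How far does its number differ from level to level, with the geometries held fixed? And what energy lies between the two sides? Unless something else is named, an energy here is an electronic energy at B3LYP-D3(BJ)/def2-SVP in the gas phase, and a barrier is counted from the reactant at its lowest located minimum.

First, at B3LYP-D3(BJ)/def2-SVP, in electronic energy, the D3(BJ) dispersion term moves the barrier, counted from the reactant at its lowest located minimum, by 0.2 kcal/mol, which counts as about the same. Next comes a change of basis set alone: in electronic energy in the gas phase, the change from B3LYP-D3(BJ)/def2-SVP to B3LYP-D3(BJ)/def2-TZVP//B3LYP-D3(BJ)/def2-SVP lowers the barrier, counted from the reactant at its lowest located minimum, by 1.7 kcal/mol. Three levels with other functionals remain, taken in the order named above. For the next level, in electronic energy in the gas phase, the change from B3LYP-D3(BJ)/def2-SVP to M06-2X/6-31G(d)//B3LYP-D3(BJ)/def2-SVP raises the barrier, counted from the reactant at its lowest located minimum, by 4.1 kcal/mol. For the one after it, in electronic energy in the gas phase, the change from B3LYP-D3(BJ)/def2-SVP to ωB97M-V/def2-TZVP//B3LYP-D3(BJ)/def2-SVP raises the barrier, counted from the reactant at its lowest located minimum, by 3.2 kcal/mol. For the last, in electronic energy in the gas phase, the change from B3LYP-D3(BJ)/def2-SVP to ωB97X-D/def2-TZVP//B3LYP-D3(BJ)/def2-SVP raises the barrier, counted from the reactant at its lowest located minimum, by 3.7 kcal/mol.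

The barriers themselves now stand in the same order of levels, behind that of the geometry's own level. With the saddle point and the minima on both sides kept as optimised at B3LYP-D3(BJ)/def2-SVP, the barrier in electronic energy above the reactant at its lowest located minimum in the gas phase comes to 20.8 kcal/mol at B3LYP-D3(BJ)/def2-SVP, 20.6 kcal/mol at B3LYP/def2-SVP, 19.1 kcal/mol at B3LYP-D3(BJ)/def2-TZVP, 24.9 kcal/mol at M06-2X/6-31G(d), 24.0 kcal/mol at ωB97M-V/def2-TZVP and 24.5 kcal/mol at ωB97X-D/def2-TZVP.

The step ends at the open chain, and the remaining question is the energy between the two sides. At the geometry's own level, the calculation has a reaction energy in electronic energy between the separate, relaxed molecules of the two sides at B3LYP-D3(BJ)/def2-SVP in the gas phase that comes to -6.2 kcal/mol. Beside it stands a reaction energy in electronic energy between the separate, relaxed molecules of the two sides at B3LYP/def2-SVP//B3LYP-D3(BJ)/def2-SVP in the gas phase that comes to -7.6 kcal/mol. The change of basis set gives a reaction energy in electronic energy between the separate, relaxed molecules of the two sides at B3LYP-D3(BJ)/def2-TZVP//B3LYP-D3(BJ)/def2-SVP in the gas phase that comes to -8.4 kcal/mol. The next level gives a reaction energy in electronic energy between the separate, relaxed molecules of the two sides at M06-2X/6-31G(d)//B3LYP-D3(BJ)/def2-SVP in the gas phase that comes to -3.7 kcal/mol. The one after it gives a reaction energy in electronic energy between the separate, relaxed molecules of the two sides at ωB97M-V/def2-TZVP//B3LYP-D3(BJ)/def2-SVP in the gas phase that comes to -3.8 kcal/mol. The last of the series has a reaction energy in electronic energy between the separate, relaxed molecules of the two sides at ωB97X-D/def2-TZVP//B3LYP-D3(BJ)/def2-SVP in the gas phase that comes to -2.7 kcal/mol.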